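The forecaster pictured, on seeing the two molecules, one oxygen atom handed from a peracid to a carbon-carbon double bond in a single cyclic event. Before any of that reasoning can be weighed, the atoms need names: partner A is `[CH2:5]=[CH:3]B(OC)OC`, which bears C3 and C5, and partner B is `C[C:7](=[O:2])[O:4][OH:10]`, which bears O2, O4, C7, H10 and O10. As drawn, C5-O10 forms and C3-O10 forms, which closes the three-membered ring of `COB(OC)[C@@H:3]1[CH2:5][O:10]1`. O10-O4 breaks, O10-H10 breaks and H10-O2 forms, so `CC(=O)O` leaves.

What would decide the height of the barrier? The forecaster reasoned that the boryl group on C3 has an empty orbital that should pull electron density out of the double bond, so that the alkene would be a poorer nucleophile toward the oxygen. It thought that the two methoxy groups on boron should partly fill that orbital, so that the pull would be moderate. The forecaster argued that joining two molecules into one ordered cyclic arrangement should add an entropic cost to the free energy. For the geometry, the forecaster mistakenly assumed that C3 would carry the smaller share of electron density (the boryl group in fact depletes the far carbon, C5), and so expected that O10 should sit closer to C5. It expected the oxygen-oxygen bond to be stretched appreciably but still unbroken. The forecaster concluded that forming and breaking bonds would each stand midway, so that the transition state would be central.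

What has to be known first is where O10 stands at the saddle point. The optimised structure has a C5-O10 distance of 2.11 Å at the transition state, and the forecast of 2.05 Å for C5-O10 came out 0.06 Å too short, which counts as a hit. How does the other carbon compare? In the same structure, C3-O10 at the transition state, 2.03 Å, is shorter than C5-O10, 2.11 Å. The forecast that O10 would sit closer to C5 does not hold. Next comes the peroxide link, which starts from an O10-O4 distance of 1.43 Å at the reactant end of the path and shows an O10-O4 distance of 1.86 Å at the transition state. The forecast of 1.85 Å for O10-O4 came out 0.01 Å too short, which counts as a hit. And where is the proton? There, O10-H10 at the transition state, 1.02 Å, is shorter than H10-O2, 1.59 Å.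

Lengths alone do not tell how far a bond has changed, so a measure is needed: the bond orders are of Wiberg's kind, in the IAO basis, at B3LYP-D3(BJ)/def2-SVP. By that measure, O10-O4 has made 49% of its change in bond order at the transition state, while C5-O10 has made 35% of its change in bond order. For the proton's old bond, O10-H10 has made 13% of its change in bond order. Over the whole set, the several forming and breaking bonds have made 29% of their change in bond order on average. On the position of the saddle point, the blind forecast that the transition state would be central does not hold: the transition state is early.

How high is the barrier, and counted from where? The convention comes before the value: barriers are counted from the separated molecules; unless something else is named they are given in free energy (low modes after Grimme, 1 atm), in the gas phase, at ωB97M-V/def2-TZVP//B3LYP-D3(BJ)/def2-SVP. Which molecule pays for reaching the saddle point? In the calculation, the electronic distortion energy of partner B at B3LYP-D3(BJ)/def2-SVP in the gas phase, 29.1 kcal/mol, is larger than that of partner A, 2.3 kcal/mol. How does the result depend on the method? With the saddle point and the minima on both sides kept as optimised at B3LYP-D3(BJ)/def2-SVP, the barrier in free energy (low modes after Grimme, 1 atm) above the separated molecules in the gas phase comes to 23.7 kcal/mol at B3LYP-D3(BJ)/def2-SVP, 22.2 kcal/mol at B3LYP-D3(BJ)/6-31G(d), 37.7 kcal/mol at M06-2X/6-31G(d), 37.3 kcal/mol at ωB97X-D/def2-TZVP and 37.0 kcal/mol at ωB97M-V/def2-TZVP. Against the final entry of that series, the blind forecast of 28.0 kcal/mol for the barrier in free energy (low modes after Grimme, 1 atm) above the separated molecules at ωB97M-V/def2-TZVP//B3LYP-D3(BJ)/def2-SVP in the gas phase came out 9.0 kcal/mol too low.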